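Question: for the rearrangement `c1coc([C:2]([CH2:1][O:5][CH:7]=[CH2:4])=[CH2:3])n1>>c1coc([C:2](=[CH2:1])[CH2:3][CH2:4][CH:7]=[O:5])n1`, which bonds change, and what number is meant by "the barrier" of its one saddle point?

Answer. One bond has to be made and one has to be given up. C4-C3 forms between the terminal methylene carbon of the vinyl ether and the terminal methylene carbon of the alkene that carries the oxazole ring. O5-C1 breaks, which frees the ether oxygen from its methylene group. The remaining four bonds of the chain change their order. C7-O5 rises to a double bond and becomes the aldehyde group of the product. C1-C2 rises to a double bond, so that the alkene next to the oxazole is kept but now points to C1. C4-C7 drops to a single bond, and C2-C3 drops to a single bond. The reactant `[CH2:4]=[CH:7][O:5][CH2:1][C:2](=[CH2:3])c1ncco1` thus turns into `[CH2:1]=[C:2]([CH2:3][CH2:4][CH:7]=[O:5])c1ncco1`, and the oxazole ring itself stays on C2 throughout. At the transition state the reacting atoms form a ring of six atoms in a chair shape.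

How high is the saddle point, and from where is the height counted? A convention is needed at this point: barriers are counted from the reactant at its lowest located minimum; unless something else is named they are given in electronic energy, in the gas phase, at ωB97M-V/def2-TZVP//B3LYP-D3(BJ)/def2-SVP. Under this convention the calculation finds a 31.2 kcal/mol barrier in electronic energy above the reactant at its lowest located minimum at ωB97M-V/def2-TZVP//B3LYP-D3(BJ)/def2-SVP in the gas phase.

What does a second starting point give? The path that runs back from the saddle point ends in a minimum of its own, and counting from there yields a 27.4 kcal/mol barrier in electronic energy above the minimum at the reactant end of the path at ωB97M-V/def2-TZVP//B3LYP-D3(BJ)/def2-SVP in the gas phase.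

What do other levels make of the same geometries? Set side by side, the barrier in electronic energy above the reactant at its lowest located minimum in the gas phase, always with the saddle point and the minima on both sides as optimised at B3LYP-D3(BJ)/def2-SVP, comes to 27.7 kcal/mol at B3LYP-D3(BJ)/def2-SVP, 26.5 kcal/mol at B3LYP-D3(BJ)/def2-TZVP, 31.1 kcal/mol at M06-2X/6-31G(d), 31.9 kcal/mol at ωB97X-D/def2-TZVP and 31.2 kcal/mol at ωB97M-V/def2-TZVP. Against the level of the geometry itself, going from B3LYP-D3(BJ)/def2-SVP to B3LYP-D3(BJ)/def2-TZVP//B3LYP-D3(BJ)/def2-SVP, in electronic energy in the gas phase, lowers the barrier, counted from the reactant at its lowest located minimum, by 1.2 kcal/mol. With another functional, going from B3LYP-D3(BJ)/def2-SVP to M06-2X/6-31G(d)//B3LYP-D3(BJ)/def2-SVP, in electronic energy in the gas phase, raises the barrier, counted from the reactant at its lowest located minimum, by 3.4 kcal/mol. With a third, going from B3LYP-D3(BJ)/def2-SVP to ωB97X-D/def2-TZVP//B3LYP-D3(BJ)/def2-SVP, in electronic energy in the gas phase, raises the barrier, counted from the reactant at its lowest located minimum, by 4.2 kcal/mol.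

What does a surrounding medium do to the number? For acetonitrile in one continuum model, going from the gas phase to a conductor-like polarizable continuum model of acetonitrile at B3LYP-D3(BJ)/def2-SVP, in electronic energy, lowers the barrier, counted from the reactant at its lowest located minimum, by 1.6 kcal/mol. In the other model of the same solvent, going from the gas phase to the SMD (solvation model based on density) continuum model of acetonitrile at B3LYP-D3(BJ)/def2-SVP, in electronic energy, lowers the barrier, counted from the reactant at its lowest located minimum, by 1.8 kcal/mol. For toluene, going from the gas phase to a conductor-like polarizable continuum model of toluene at B3LYP-D3(BJ)/def2-SVP, in electronic energy, moves the barrier, counted from the reactant at its lowest located minimum, by 0.8 kcal/mol, which counts as about the same. Finally, going from the gas phase to the SMD (solvation model based on density) continuum model of toluene at B3LYP-D3(BJ)/def2-SVP, in electronic energy, lowers the barrier, counted from the reactant at its lowest located minimum, by 1.1 kcal/mol.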